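The forecaster could see the structures, the bonds that change, the level, the medium and the question asked, and it could see no number of the calculation. The reaction as drawn is `[BH3-:4][NH3+:6].Fc1ccc([C:3](C2CC2)=[O:1])cc1>>[BH2:4][NH2:6].Fc1ccc([C@H:3](C2CC2)[OH:1])cc1`. The step drawn here, read from left to right, is a transfer of two hydrogens from an amine borane to a carbonyl group. Partner A is `[BH3-:4][NH3+:6]`, which bears H6, B4, N6 and H4, and partner B is `[O:1]=[C:3](c1ccc(F)cc1)C1CC1`, which bears O1 and C3. In partner A, B4 carries H4 and N6 carries H6, and B4 and N6 are bonded to each other. In partner B, C3 bears the doubly bonded O1, a cyclopropyl ring and a phenyl ring with fluorine in the para position. Read from the drawing, H4 leaves B4 for C3 and H6 leaves N6 for O1. Hence B4-H4 and H6-N6 break, H4-C3 and H6-O1 form, and C3-O1 drops to a single bond. In the drawn product, C3 bears the former H4, the oxygen with its new hydrogen and both rings.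

The forecaster pictured H4 moving as a hydride and H6 moving as a proton. It reasoned that the hydride leg would be the harder event and would drive the step. The forecaster reasoned that the aryl ring would conjugate with the carbonyl group and stabilize the ground state. It thought the cyclopropyl group would also donate into the carbonyl group. Both groups should make C3 less electrophilic than in a simple dialkyl ketone. The para fluorine should offset a little of this by inductive withdrawal. It judged the boron-bound hydrogen to be only a modest hydride source. It concluded that the conjugating groups should push the barrier slightly higher still. It guessed one value for this barrier above the encounter complex. At the saddle point the forecaster expected B4-H4 to be substantially stretched. It expected H4-C3 to be still well beyond a normal carbon-hydrogen bond. It guessed one length for each of these two bonds. From these lengths it concluded that the transition state should be central between reactant and product.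

The calculation takes up the geometry at the boron atom. The path starts with B4-H4 at 1.23 Å at the reactant end of the path and reaches B4-H4 at 1.37 Å at the transition state. The forecast of 1.38 Å for B4-H4 came out 0.01 Å too long, which counts as a hit. On the carbon side the new bond ends as H4-C3 at 1.11 Å at the product end of the path, and the saddle point holds H4-C3 at 1.39 Å at the transition state. The forecast of 1.48 Å for H4-C3 came out 0.09 Å too long, which counts as a hit. The second hydrogen travels between nitrogen and oxygen. For the bond to nitrogen, the path runs from H6-N6 at 1.03 Å at the reactant end of the path to H6-N6 at 1.18 Å at the transition state. On the oxygen side the saddle point has H6-O1 at 1.32 Å, and the path closes with H6-O1 at 0.97 Å at the product end of the path.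

Lengths alone leave open how far each bond has changed, and bond orders address that question. The charges are IAO charges and the bond orders are of Wiberg's kind, in the IAO basis, at B3LYP-D3(BJ)/def2-SVP. For the two bonds at H4, the saddle point has B4-H4 with a bond order of 0.51 at the transition state and H4-C3 with a bond order of 0.41. For the two bonds at H6, it has H6-N6 with a bond order of 0.56 and H6-O1 with a bond order of 0.33. Two other bonds appear with C3-O1 with a bond order of 1.31 and B4-N6 with a bond order of 0.93. Measured as progress, B4-H4 stands at 48% of its change in bond order, and H4-C3 stands at 45% of its change in bond order. At the other hydrogen, H6-N6 stands at 33% of its change in bond order, and H6-O1 stands at 34% of its change in bond order. At the transition state, B4-H4 and H4-C3 are about equally far along, and at the transition state, H6-O1 and H6-N6 are about equally far along. The four forming and breaking bonds have made 40% of their change in bond order on average at the transition state, with a synchronicity of 0.89 at the transition state. The blind forecast that the transition state would be central holds: the saddle point is central.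

The motion across the saddle point comes with a single imaginary frequency of 886i cm-1. The path has a single stage. H4-C3 makes up 34% of the stretching of the four forming and breaking bonds in the imaginary mode, and H6-O1 makes up 29% of the stretching of the four forming and breaking bonds in the imaginary mode. H6-N6 makes up 22% of the stretching of the four forming and breaking bonds in the imaginary mode, and B4-H4 makes up 15% of the stretching of the four forming and breaking bonds in the imaginary mode.

Charge moves between the partners as well. Partner A has given up 0.26 e of charge at the transition state, and partner B has taken up 0.26 e of charge at the transition state. Atom by atom, B4 carries a charge of -0.35 e on B4 at the reactant end of the path and then a charge of -0.16 e on B4 at the transition state. H4 carries a charge of -0.05 e on H4 at the reactant end of the path and then a charge of 0.04 e on H4 at the transition state. On the carbonyl group, C3 carries a charge of 0.38 e on C3 at the reactant end of the path and then a charge of 0.30 e on C3 at the transition state. O1 carries a charge of -0.46 e on O1 at the reactant end of the path and then a charge of -0.56 e on O1 at the transition state.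

The remaining questions concern energy. The level is ωB97M-V/def2-TZVP//B3LYP-D3(BJ)/def2-SVP in the gas phase and the energies are given in electronic energy, unless something else is named; a barrier is counted from the complex of the two partners. Among the frontier orbitals, partner A has the HOMO of partner A at -7.4 eV at B3LYP-D3(BJ)/def2-SVP and the LUMO of partner A at 0.1 eV at B3LYP-D3(BJ)/def2-SVP. Partner B has the HOMO of partner B at -7.1 eV at B3LYP-D3(BJ)/def2-SVP and the LUMO of partner B at -1.7 eV at B3LYP-D3(BJ)/def2-SVP. The gap from the HOMO of partner A to the LUMO of partner B at B3LYP-D3(BJ)/def2-SVP, 5.7 eV, is smaller than the gap from the HOMO of partner B to the LUMO of partner A at B3LYP-D3(BJ)/def2-SVP, 7.2 eV. Bending both molecules into the saddle-point shape has its price. The electronic distortion energy of partner A at B3LYP-D3(BJ)/def2-SVP in the gas phase, 23.5 kcal/mol, is larger than that of partner B, 16.6 kcal/mol. Against this stands an electronic interaction energy of -36.3 kcal/mol between the two distorted partners at the transition state at B3LYP-D3(BJ)/def2-SVP in the gas phase. The two ends of the step are joined by a -11.5 kcal/mol reaction energy in electronic energy between the minima at the two ends of the path at ωB97M-V/def2-TZVP//B3LYP-D3(BJ)/def2-SVP in the gas phase. One figure for the climb is a barrier in electronic energy above the separated molecules at B3LYP-D3(BJ)/def2-SVP in the gas phase that comes to 3.7 kcal/mol. The other figure is a barrier in electronic energy above the complex of the two partners at ωB97M-V/def2-TZVP//B3LYP-D3(BJ)/def2-SVP in the gas phase that comes to 18.7 kcal/mol. The blind forecast of 27.0 kcal/mol for the barrier in electronic energy above the complex of the two partners at ωB97M-V/def2-TZVP//B3LYP-D3(BJ)/def2-SVP in the gas phase came out 8.3 kcal/mol too high.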